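`[CoH:4]<-1(<-[C-:5]#[O+])(<-[CH2:1]=[CH:2]1[C@](CCC=C(C)C)(/C=C/c1ccc2c(c1)[nH]c(o2)=S)C)(<-[C-]#[O+])<-[C-]#[O+]`

The bonds that form and break in this step gather on hydrogen H4, carbon C2 and cobalt Co4: `[CoH:4]<-1(<-[C-:5]#[O+])(<-[CH2:1]=[CH:2]1[C@](CCC=C(C)C)(/C=C/c1ccc2c(c1)[nH]c(o2)=S)C)(<-[C-]#[O+])<-[C-]#[O+]>>[Co:4](<-[C-]#[O+])([CH2:1][CH2:2][C@@](CCC=C(C)C)(C)/C=C/c1cc2c(cc1)oc(=S)[nH]2)(<-[C-]#[O+])<-[C-:5]#[O+]`. C2-H4 forms while Co4-H4 and Co4-C2 turn into an agostic contact. What happens here is an insertion of an alkene into a cobalt-hydrogen bond that gives the linear alkyl. Besides hydrogen H4 and the alkene C1-C2, the ligands on Co4 at the start include three carbon monoxide ligands. Carbon C2 carries a quaternary carbon bearing a methyl group, a methylpentenyl chain and an alkenyl link to a benzoxazolethione unit, a five-membered ring fused to a benzene ring. None of these distant groups takes part in the bond changes. The source of both energies and geometries is OrbMol v2, which is a neural network potential; OrbMol v2 approximates ωB97M-V/def2-TZVPD, and a small network taught at this level on like steps corrected energies and geometries alike.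

Some matters stay open in the drawing. Which spin does the complex carry? The complex was computed as a singlet throughout. How many arrangements of the ligands entered the work? One arrangement of the ligands was computed. Which site does the ligand through C5 take, and does it keep that site? At the start C5 stands opposite H4 on Co4, and at the end it stands beside H4. How does the alkene lie before the hydrogen moves? The alkene starts lined up with the bond from Co4 to H4. Does the new alkyl part from the metal once the hydrogen has moved? The drawing omits it, but at the end H4 and C2 are still held by Co4, an agostic contact. Did the hydrogen have another place to go in the molecule? No other reactive group of the molecule was examined.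

The lengths trace the passage of the hydrogen. At the top Co4-H4 reads 1.49 Å; it is 1.48 Å at the outset and 1.74 Å at the finish, and C2-H4 goes from 1.66 Å at the top to 1.17 Å at the finish. At the top the angle C1-Co4-H4 comes to 89°, and the angle Co4-H4-C2 measures 86° at the top. The carbon framework follows: Co4-C2 passes from 2.28 Å at the outset to 2.15 Å at the top and to 2.22 Å at the finish, and at the top Co4-C1 is 2.08 Å, at the finish 1.96 Å. C2-C1 is 1.36 Å at the outset, 1.40 Å at the top and 1.50 Å at the finish, and Co4-C5 is 1.80 Å at the outset, 1.78 Å at the top and 1.77 Å at the finish.

Gas-phase electronic energy is meant, measured from the starting minimum. The forward direction takes a climb of 1.9 kcal/mol to the saddle point. A single initial conformer underlies the barrier. From the finish, the alkyl complex faces an activation barrier of 9.1 kcal/mol for the way back. The second minimum sits 7.2 kcal/mol below the first. In one direction, forward or back, the barrier lies near the method's error. Electronic energies contain no zero-point energy, while a hydrogen moves in this step. This is a single step of the cycle, from a complex treated as formed. Which carbon ends on cobalt was set by the drawing and not found by the calculation.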